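Here is the reaction, and you begin with what sits on and next to its reacting atoms: `[CH:4]#[N+:7][NH-:3].C1COC([C:8]#[N:6])O1>>C1COC([c:8]2[nH:3][n:7][cH:4][n:6]2)O1`. The step drawn here, read from left to right, is a 1,3-dipolar cycloaddition of a nitrile imine to a nitrile. What does the three-atom molecule carry? C4 bears one hydrogen and is triply bonded to N7, which has a positive formal charge and bears no hydrogen. N3, joined to N7, has a negative formal charge and bears one hydrogen. And the other molecule? Its cyano group, C8 triply bonded to N6, is attached to a carbon of a five-membered ring of three carbons and two oxygens. That ring carbon bears both ring oxygens and one hydrogen. Which bonds must form? Two: C4-N6 and N3-C8, each joining one molecule to the other. The triple bonds C4-N7 and N6-C8 are each drawn double in the product. What is new there? A five-membered ring of C4, N6, C8, N3 and N7, drawn with no formal charges, in which C8 bears the oxygen-containing ring and C4 and N3 each bear a hydrogen. In this class two molecules meet at the saddle point; its barriers here are measured from the separated molecules, at B3LYP-D3(BJ)/def2-SVP, gas phase, on that level's own geometries and harmonic frequencies. No vibration is ever at rest; what all of them keep at absolute zero is the zero-point energy, and its change enters the barrier. This step's barrier is 4.2 kcal/mol in electronic energy and 5.5 kcal/mol with zero-point energy: a correction of +1.3 kcal/mol. 39 steps counted for the class: a median correction of +0.8 kcal/mol, four in five between +0.5 kcal/mol and +1.3 kcal/mol; this step's correction lies at the upper end of that range. With 0.8 kcal/mol added, the electronic barrier met the barrier with zero-point energy within 0.5 kcal/mol in at least four of five counted steps; the same serves for a further step of the class. This step's own sum, 5.0 kcal/mol, misses the computed 5.5 kcal/mol by 0.5 kcal/mol: inside the margin.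

How often such an estimate holds was counted on some computed cases of the class; for further cases it may hold less often.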